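`[N-:3]=[N+:1]=[O:2].C/[CH:4]=[CH:7]/CC#N>>C[C@H:4]1[N:3]=[N:1][O:2][C@@H:7]1CC#N`

`[N-:3]=[N+:1]=[O:2].CCC(=O)/[CH:7]=[CH:4]/C>>CCC(=O)[C@@H:7]1[O:2][N:1]=[N:3][C@H:4]1C`

One class holds both reactions shown: taken from left to right as drawn, either one is a 1,3-dipolar cycloaddition of nitrous oxide to an alkene.

One group separates the two drawings: the cyanomethyl member carries a cyanomethyl group on C7, and the propanoyl member carries a propanoyl group on that same carbon. The left-hand side of each reaction holds two separate molecules, nitrous oxide and an alkene whose double bond joins C4 and C7. The right-hand side of each holds one molecule, with a five-membered ring of C4, N3, N1, O2 and C7. That ring has two bonds that the left-hand side lacks: O2-C7 and N3-C4. On the way across the arrow as drawn, the double bond C7-C4 drops to a single bond, and the double bond O2-N1 drops to a single bond. The changed group sits directly on an atom whose bonds change, on both sides: on the alkene carbon C7 at the left, and at the right on the ring carbon C7, which carries the new bond to O2. In the cyanomethyl member a methylene carbon joins the group to C7, with the cyano group one carbon away; in the propanoyl member the carbonyl carbon stands on C7, with the ethyl end beyond it.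

Neither the kind of energy nor the medium changes: each number is an electronic reaction energy in the gas phase; reaction energies are ranked with their signs, the more negative being the lower, and not ranked at 1.0 kcal/mol or less apart; a reaction energy is, for both members, the difference between the separate, relaxed molecules of the two sides, left-hand side subtracted from right-hand side; the same structures, those optimised at B3LYP-D3(BJ)/def2-SVP, are used at both levels.

The reaction energies at B3LYP-D3(BJ)/def2-SVP are -8.5 kcal/mol (the cyanomethyl member) and -4.9 kcal/mol (the propanoyl member): the cyanomethyl member is lower in reaction energy by 3.6 kcal/mol.

For the reaction energy at ωB97M-V/def2-TZVP the calculation returns -13.2 kcal/mol for the cyanomethyl member and -10.3 kcal/mol for the propanoyl member, so that the cyanomethyl member lies 2.9 kcal/mol lower.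

The difference, the propanoyl member's reaction energy less the cyanomethyl member's, is itself a reaction energy: that of a formal exchange, the propanoyl member's reaction run forwards and the cyanomethyl member's run backwards.

Between B3LYP-D3(BJ)/def2-SVP and ωB97M-V/def2-TZVP the shifts in reaction energy are -4.7 kcal/mol for the cyanomethyl member, -5.4 kcal/mol for the propanoyl member; with its sign, the difference is +3.6 kcal/mol before and +2.9 kcal/mol after the change, 0.7 kcal/mol apart.

For 245 counted pairs from 216 reactions of the class, the median sizes are 4.7 kcal/mol for the shift of a reaction energy and 0.6 kcal/mol for the change of a difference; in eight pairs out of ten the change stays at 1.0 kcal/mol or less; a lower member is named at B3LYP-D3(BJ)/def2-SVP in 179 pairs; at ωB97M-V/def2-TZVP that member stays lower in 163, gives way in none, and the call is too close in 16; the pairs counted for the class include this pair.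

For one more pair from the class, take the difference as it stands at B3LYP-D3(BJ)/def2-SVP and use that value at ωB97M-V/def2-TZVP: eight pairs out of ten stay within 1.0 kcal/mol; the ranking is kept in 163 of 179 ranked pairs; single reaction energies are shifted at least twice as much, 4.7 kcal/mol against 0.6 kcal/mol in the median; the counts compare one setting with the other and give no verdict on either level.

Held against that rule, this pair's difference changes by 0.7 kcal/mol, within the rule's 1.0 kcal/mol; the ranking is the same both times: the cyanomethyl member lies lower at B3LYP-D3(BJ)/def2-SVP and at ωB97M-V/def2-TZVP.

How often such an estimate holds was counted on some computed cases of the class; for further cases it may hold less often.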